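Question: for the step drawn here, how high is the barrier, and how far does that number differ from one level of theory to the next?

In `F[B-:6](F)([CH2:4][CH:1]=[CH2:5])[N+:8](Cc1ccc(Br)cc1)=[CH2:2]>>F[B:6](F)[N:8](Cc1ccc(Br)cc1)[CH2:2][CH2:5][CH:1]=[CH2:4]`, the bond C5-C2 has to be made and the bond C4-B6 has to be broken. Read the left side atom by atom. Boron B6 carries two fluorines, the nitrogen N8 and the allyl group, which is attached through its methylene end C4. The other end of the allyl group is the methylene carbon C5, doubly bonded to C1. N8 carries the bromobenzyl group and is doubly bonded to the methylene carbon C2. Boron bears a formal negative charge and nitrogen a formal positive one. On the right side both formal charges are gone. C1-C4 rises to a double bond, C5-C1 drops to a single bond, and N8-C2 drops to a single bond.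

As drawn, from left to right, this step is a transfer of the allyl group from boron to the imine carbon within the adduct of an allylborane with an imine, over a ring of six, giving an aminoborane.

At the saddle point the reacting atoms B6, C4, C1, C5, C2 and N8 form a ring of six atoms, in a boat. The saddle point and the minima on both sides were optimised at B3LYP-D3(BJ)/def2-SVP in the gas phase. The levels B3LYP-D3(BJ)/6-31G(d) and M06-2X/6-31G(d) are single points on those structures. The order of the levels goes by name: the one functional with a second basis set, then a second functional on that basis set. Two questions stay open. What barrier does each level give? And how large is the shift of each single point against the geometry's own level?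

Energies are given in electronic energy at B3LYP-D3(BJ)/def2-SVP in the gas phase and a barrier is counted from the reactant at its lowest located minimum, unless something else is named. Passing the saddle point takes, in the calculation, a barrier of 12.5 kcal/mol in electronic energy above the reactant at its lowest located minimum at B3LYP-D3(BJ)/def2-SVP in the gas phase. The first single point gives a barrier of 11.9 kcal/mol in electronic energy above the reactant at its lowest located minimum at B3LYP-D3(BJ)/6-31G(d)//B3LYP-D3(BJ)/def2-SVP in the gas phase. Next comes a barrier of 14.0 kcal/mol in electronic energy above the reactant at its lowest located minimum at M06-2X/6-31G(d)//B3LYP-D3(BJ)/def2-SVP in the gas phase.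

Now the reaction energies, for the whole passage from the adduct to the aminoborane. The optimised structures have a reaction energy of -23.6 kcal/mol in electronic energy between the reactant and the product, each at its lowest located minimum at B3LYP-D3(BJ)/def2-SVP in the gas phase. The first single point gives a reaction energy of -24.5 kcal/mol in electronic energy between the reactant and the product, each at its lowest located minimum at B3LYP-D3(BJ)/6-31G(d)//B3LYP-D3(BJ)/def2-SVP in the gas phase. The second gives a reaction energy of -25.4 kcal/mol in electronic energy between the reactant and the product, each at its lowest located minimum at M06-2X/6-31G(d)//B3LYP-D3(BJ)/def2-SVP in the gas phase.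

The shifts in the barrier remain, in the same order of levels. For the first single point, set against B3LYP-D3(BJ)/def2-SVP, B3LYP-D3(BJ)/6-31G(d)//B3LYP-D3(BJ)/def2-SVP moves the barrier, counted from the reactant at its lowest located minimum, by 0.6 kcal/mol: the two values count as about the same; both barriers are in electronic energy in the gas phase. For the second, set against B3LYP-D3(BJ)/def2-SVP, M06-2X/6-31G(d)//B3LYP-D3(BJ)/def2-SVP raises the barrier, counted from the reactant at its lowest located minimum, by 1.5 kcal/mol; both barriers are in electronic energy in the gas phase.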